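`CC(C)(C1CC1)[c:6]1[n:4][s:2][c:9](=O)[o:8]1`

The reactant holds a five-membered ring. Its one substituent sits on C6: a quaternary carbon bearing two methyl groups and a cyclopropyl group. C6 is bonded to N4 and O8, N4 to S2, S2 to C9, and C9 to O8, which closes the ring. C9 also carries a carbonyl oxygen. Drawn with its labels, the reaction is `CC(C)(C1CC1)[c:6]1[n:4][s:2][c:9](=O)[o:8]1>>CC(C)(C1CC1)[C:6]#[N+:4][S-:2].O=[C:9]=[O:8]`. As drawn, from left to right, this step is a loss of carbon dioxide from a 1,3,4-oxathiazol-2-one to a nitrile sulfide. Two bonds break, C6-O8 and S2-C9. One fragment keeps C6, N4 and S2, and the other keeps C9, O8 and the carbonyl oxygen.

What would one expect from these structures alone? The forecaster reasoned that the ring would fall apart through a single transition state with no intermediate. It reasoned that S2-C9 would be the longest and weakest bond of the ring and would stretch first. It expected C6-O8 to be the stronger bond and to stretch subsequently, with C6-N4 tightening toward a triple bond. The forecaster argued that the product side would hold the energetic dipole, so the transition state should sit near the middle of the path. The forecaster thought the ring would need heating well above room temperature to fall apart, and it guessed a value for the barrier from that.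

The level is B3LYP-D3(BJ)/def2-SVP in the gas phase and the energies are given in electronic energy, unless something else is named; a barrier is counted from the minimum at the reactant end of the path. Throughout, by bond order is meant the Wiberg bond order in the IAO basis, by charge the IAO charge.

Where do C6-O8 and S2-C9 stand at the opening of the stretch in which the bonds change? In the calculation, 1% into the stretch of the path in which the bonds change, the electronic energy at B3LYP-D3(BJ)/def2-SVP in the gas phase stands at 5.1 kcal/mol above the minimum at the reactant end of the path; C6-O8 is 1.45 Å long (bond order 0.96), S2-C9 is 1.83 Å long (0.99).

Where does the transition state lie? The transition state comes at 46% of the stretch of the path in which the bonds change.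

How high is the barrier? The climb comes out as a 37.9 kcal/mol barrier in electronic energy above the minimum at the reactant end of the path at ωB97M-V/def2-TZVP//B3LYP-D3(BJ)/def2-SVP in the gas phase. Beside it stands a 31.6 kcal/mol barrier in electronic energy above the minimum at the reactant end of the path at B3LYP-D3(BJ)/def2-SVP in the gas phase. The blind forecast of 31.0 kcal/mol for the barrier in electronic energy above the minimum at the reactant end of the path at B3LYP-D3(BJ)/def2-SVP in the gas phase was 0.6 kcal/mol too low, which counts as a hit.

Do the two breaking bonds change together or one after the other? The blind forecast that S2-C9 would change before C6-O8 along the path does not hold: along the path C6-O8 changes before S2-C9. On the path itself, C6-O8 reaches half of its change at 30% of the stretch of the path in which the bonds change, and S2-C9 reaches half of its change at 49% of that stretch.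

How far have the bond changes come at the transition state? The blind forecast that the transition state would be central does not hold: judged by how far the bond changes have come at the transition state, 61% on average (under 40% early, over 60% late), the transition state is late; the per cent of the stretch says where it lies on the way, which is another measure.

How many stages does the path run through? The blind forecast that the path would run in one stage holds: the path has a single stage.

What remains of C6-O8 and S2-C9 at the close of the stretch? 100% into the stretch of the path in which the bonds change, the electronic energy at B3LYP-D3(BJ)/def2-SVP in the gas phase stands at 16.8 kcal/mol above the minimum at the reactant end of the path; C6-O8 is 2.56 Å long (bond order 0.01), S2-C9 is 2.71 Å long (0.11). At 100% of that stretch the path is not yet at its end: the energy there lies 8.7 kcal/mol above the minimum at the product end of the path. The calculation gives an 8.1 kcal/mol reaction energy in electronic energy between the minima at the two ends of the path at B3LYP-D3(BJ)/def2-SVP in the gas phase.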